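The 4-fluorophenyl member: `C/[N+:1]([O-:9])=[CH:3]/c1ccc(F)cc1.[CH:8]#[CH:7]>>C[N:1]1[O:9][CH:7]=[CH:8][C@H:3]1c1ccc(F)cc1`. The methyl member: `C/[CH:3]=[N+:1](/C)[O-:9].[CH:8]#[CH:7]>>C[C@@H:3]1[N:1](C)[O:9][CH:7]=[CH:8]1`.

The two reactions drawn here belong to one class: read from left to right, each is a 1,3-dipolar cycloaddition of a nitrone to an alkyne.

One group is swapped and nothing else: C3 carries a 4-fluorophenyl group in the 4-fluorophenyl member and a methyl group in the methyl member. C3 is itself a reacting atom, one end of a new bond, so the changed group sits directly on an atom that gains a bond. In the 4-fluorophenyl member, the fluorine stands on the ring carbon opposite the one bonded to C3.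

The rest of the drawing is common to both. In the nitrone, N1 bears a methyl group and the formal positive charge, O9 bears the formal negative charge, and N1 is double-bonded to C3, which also holds one hydrogen. The partner is acetylene, with a triple bond between C7 and C8 and one hydrogen on each. Two bonds form, C3-C8 and O9-C7. Nothing breaks outright: C3-N1 drops to a single bond and C8-C7 drops to a double bond.

Each product is a neutral five-membered ring, a 2,3-dihydroisoxazole, running N1, O9, C7, C8, C3. C3 is drawn as a stereocentre there and still holds the changed group.

Every barrier below is an electronic energy in the gas phase; the geometries come from B3LYP-D3(BJ)/def2-SVP for both levels; a gap is called only where it is larger than 1.0 kcal/mol; both members' barriers are counted from the separated molecules.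

At B3LYP-D3(BJ)/def2-SVP, the 4-fluorophenyl member has a barrier of 11.8 kcal/mol and the methyl member one of 9.6 kcal/mol; the gap is 2.2 kcal/mol, and the lower barrier is the methyl member's.

At ωB97M-V/def2-TZVP one finds a barrier of 15.8 kcal/mol for the 4-fluorophenyl member and of 14.5 kcal/mol for the methyl member: the two lie 1.3 kcal/mol apart, and the methyl member has the lower barrier.

The barriers move by +4.0 kcal/mol for the 4-fluorophenyl member and by +4.9 kcal/mol for the methyl member between B3LYP-D3(BJ)/def2-SVP and ωB97M-V/def2-TZVP; the gap, the methyl member's barrier less the 4-fluorophenyl member's, goes from -2.2 kcal/mol to -1.3 kcal/mol: a move of 0.9 kcal/mol.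

With 258 pairs of 264 reactions of this class counted, 4.9 kcal/mol is the median size of a barrier's move and 0.5 kcal/mol that of a gap's; eight of ten gaps move by 1.0 kcal/mol or less; of the 180 pairs whose gap is called at B3LYP-D3(BJ)/def2-SVP, the order at ωB97M-V/def2-TZVP is the same in 148, the reverse in 1 and too close to call in 31; the count takes in this pair too.

Turning to a further pair of the class, the gap at ωB97M-V/def2-TZVP is estimated as the gap at B3LYP-D3(BJ)/def2-SVP, plus or minus 1.0 kcal/mol in eight cases of ten; against a gap's 0.5 kcal/mol, a barrier's own median move is 4.9 kcal/mol: twice as much or more; these numbers leave aside how near either level comes to the truth.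

For this pair the gap's move is 0.9 kcal/mol: within the 1.0 kcal/mol that covers eight cases of ten; and the order stands: the lower barrier is the methyl member's at B3LYP-D3(BJ)/def2-SVP and at ωB97M-V/def2-TZVP.

How often such an estimate holds was counted on some computed cases of the class; for further cases it may hold less often.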